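Which groups sit on the reacting atoms? The reaction as drawn is `COC[C:8]1=[CH:9][CH2:6][N:7]=[N:1][C@H:3]1C>>COC/[C:8]([CH:9]=[CH2:6])=[CH:3]\C.[N:7]#[N:1]`.

C8 carries a methoxymethyl group and is joined by a double bond to C9, which has one hydrogen. C6 is a methylene carbon bonded to C9 and to N7. C3 carries a methyl group and one hydrogen, and it is bonded to C8 and to N1. N7 and N1 bear no group; they are joined to each other by a double bond.

What ring do these atoms make? The ring has six atoms, running C8, C9, C6, N7, N1, C3 and back to C8. Its carbon-carbon double bond and its nitrogen-nitrogen double bond lie with C6 between them on one side and C3 on the other.

What leaves the ring? C6-N7 and C3-N1 break in the same step, so the two nitrogens depart as dinitrogen, and N1-N7 rises to a triple bond.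

What becomes of the four carbons? They remain as an open chain, C6, C9, C8, C3. C6-C9 rises to a double bond, C8-C3 rises to a double bond, and C9-C8 drops to a single bond. The product `[CH2:6]=[CH:9]/[C:8](=[CH:3]/C)COC` is a diene with a methylene end at C6, the methoxymethyl group on C8 and the methyl group on C3. C3 is a stereocentre in the reactant; in the diene it is a double-bond carbon, and C8-C3 is drawn with a defined configuration.

How high is the saddle point between this ring and these two products?

Energies are electronic, at B3LYP-D3(BJ)/def2-SVP; the barrier is counted from the minimum at the reactant end of the path; each number in a solvent rests on single points at the gas-phase geometries and is set against the gas phase; 0.5 kcal/mol or less counts as about the same.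

The calculation gives the step a barrier of 8.4 kcal/mol in the gas phase.

The conductor-like model raises the barrier by 2.1 kcal/mol in acetonitrile and raises it by 1.1 kcal/mol in toluene.

SMD raises the barrier by 2.5 kcal/mol in acetonitrile and raises it by 1.3 kcal/mol in toluene.

The conductor-like model and SMD lie within 0.5 kcal/mol of each other in the barrier, for each solvent.

By charge is meant the IAO charge.

The labelled atoms are the ring atoms of the reactant as drawn, C8, C9, C6, N7, N1 and C3; C6-N7 and C3-N1 break there, C6-C9, C8-C3 and N1-N7 gain bond order, and C9-C8 loses it.

The labelled atoms bear about as much charge, whatever its sign, at the transition state as at the reactant end of the path.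

In every 100 steps computed alike whose labelled atoms bear about as much charge, signs aside, at the transition state, acetonitrile in the conductor-like model lowers the barrier in 51, raises it in 16 and leaves it about the same in 33: this step belongs to the 16 with the higher barrier; in SMD acetonitrile raises this step's barrier.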